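Begin with what the forecaster could see, and what it could not. It had the drawn structures, the bonds that change, the level, the medium and the question asked. It had no number of the calculation. You get the same drawing: `C[C:1]([CH:10]=[CH2:6])([O:2][c:4]1[cH:3][c:11](C[C@H]2[C@](C)(O)CC[C@@H]3[C@]2(C)CCCC3(C)C)[cH:8]c(c1)O)C>>[O:2]=[C:4]1[C@@H:3]([C:11](C[C@@H]2[C@@]3(C)CCCC(C)(C)[C@@H]3CC[C@@]2(C)O)=[CH:8]C(O)=C1)[CH2:6][CH:10]=[C:1](C)C`. The drawing shows a Claisen shift of an allyl aryl ether.

What can you read off the drawing? On the left, O2 joins the ring carbon C4 to C1. C1 carries two methyl groups and a vinyl group made of C10 and C6. C3 is the ring carbon between C4 and C11, and C11 carries a methylene link to the fused ring system. The ring also bears a hydroxyl group. On the right, C6-C3 is a new bond and C1-O2 is lost, so one bond forms and one breaks. O2-C4 rises to a double bond, C10-C1 becomes a double bond, and C6-C10 becomes single. C3 now carries a hydrogen and the chain.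

How high would the forecaster go? It reasoned that the tertiary C1 would make the C1-O2 bond weak. The forecaster thought that partial positive charge and radical character at C1 would be stabilised by the methyl groups and by allylic delocalisation. It expected a barrier noticeably under that of a simple allyl aryl ether. It judged that the ring hydroxyl group would enrich C3 only slightly. It expected little penalty at the terminal methylene C6.

And the lengths? The forecaster reasoned that the weak tertiary bond would put cleavage ahead of bonding at the saddle point. It expected C1-O2 to be stretched past its length in unsubstituted systems. It expected C6-C3 to remain long as well.

Now turn to the calculation. A neural network potential named OrbMol v2 gave both energies and geometries. Values are gas-phase electronic energy, measured from the minimum on the reactant side.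

How high is the climb? The reactant faces a 32.9 kcal/mol barrier. The blind forecast of 29.0 kcal/mol for the barrier lies 3.9 kcal/mol under the calculated value. The path started from one initial conformer.

What separates the two sides of the step? The calculation returns a 3.5 kcal/mol reaction energy, from start to end of the path.

Next come the bonds. GFN2-xTB gave the Wiberg bond orders. What do the bonds around the two reacting ones look like? Across the oxygen and the chain you find O2-C4 with a bond order of 1.42 at the saddle point, C10-C1 with a bond order of 1.39 and C6-C10 with a bond order of 1.50. Inside the ring you find C4-C3 with a bond order of 1.20, C11-C3 with a bond order of 1.25 and C8-C11 with a bond order of 1.55.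

Take the bond that breaks. The ether carries C1-O2 measuring 1.44 Å at the path's start. The calculation sets C1-O2 with a bond order of 0.28 at the transition state beside C1-O2 at 2.10 Å in the transition structure. The guess of 2.40 Å for C1-O2 is 0.30 Å longer than the calculated value.

Turn to the bond that forms. You can read a C6-C3 distance of 1.57 Å at the product end. The calculation sets C6-C3 with a bond order of 0.32 in the transition state beside C6-C3 measuring 2.20 Å at the saddle point. The forecast of 2.55 Å for C6-C3 is 0.35 Å longer than the calculated value. The potential was fitted to ωB97M-V/def2-TZVPD. The energy of the saddle point was lowered by three tenths of a kcal/mol, a correction fitted to DFT on related steps.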